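The forecaster could see the drawn structures, `C=COC/C=C\COC` on one side and `C=C[C@@H](CC=O)COC` on the other, together with the bonds that change and the boat form of the path. No energy, length or bond order was available to it.

What do the structures alone say? The labelled reaction is `COC/[CH:3]=[CH:4]\[CH2:8][O:9][CH:7]=[CH2:5]>>COC[C@H:3]([CH2:5][CH:7]=[O:9])[CH:4]=[CH2:8]`. C5-C3 forms and O9-C8 breaks. C7-O9 rises to a double bond, as does C8-C4. C5-C7 drops to a single bond, and so does C4-C3. The six reacting atoms C3, C4, C8, O9, C7 and C5 make up a ring at the saddle point, and its shape is a boat.

How high did the barrier seem from there? The forecaster reasoned that a boat arrangement suffers eclipsing across the ring and a flagpole contact between the hydrogens on C4 and C7. It expected this path to lie above the corresponding chair for that reason. The methoxymethyl group on C3 could point outward in the boat, the forecaster thought, and that would soften the penalty but should leave part of it standing; the premise is mistaken, since the Z alkene holds the group pseudo-axial. The ether oxygen of the side chain was expected to act only weakly through induction.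

What geometry went with that? The forecaster argued that the lone pairs on O9 would stabilise the developing charge, so the breaking of the carbon-oxygen bond should run further than the making of the carbon-carbon bond. It expected the forming contact to be the longer of the two distances. The boat was expected to be slightly more open than a chair. As to its place along the path, the saddle point was guessed to be central.

Now the calculation, beginning with the geometry. The optimised saddle point has C5-C3 measuring 2.44 Å at the transition state, against C5-C3 measuring 1.53 Å at the product end of the path. On this distance, the blind forecast of 2.25 Å for C5-C3 at the transition state was 0.19 Å too short.

The breaking bond comes next. It starts with O9-C8 measuring 1.42 Å at the reactant end of the path, and the saddle point shows O9-C8 measuring 1.97 Å at the transition state. The forecast of 1.95 Å for O9-C8 was 0.02 Å too short, which counts as a hit.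

How high is the climb? For the energies, barriers are counted from the reactant at its lowest located minimum; unless something else is named they are given in electronic energy, in the gas phase, at ωB97M-V/def2-TZVP//B3LYP-D3(BJ)/def2-SVP. The boat path comes out with a barrier of 38.6 kcal/mol in electronic energy above the reactant at its lowest located minimum at ωB97M-V/def2-TZVP//B3LYP-D3(BJ)/def2-SVP in the gas phase. Concerning that height, the blind forecast of 35.0 kcal/mol for the barrier in electronic energy above the reactant at its lowest located minimum at ωB97M-V/def2-TZVP//B3LYP-D3(BJ)/def2-SVP in the gas phase was 3.6 kcal/mol too low.

How far have the two bonds come at the top? Here the bond orders are of Wiberg's kind, in the IAO basis and the charges are IAO charges, at B3LYP-D3(BJ)/def2-SVP. By that count C5-C3 stands at 28% of its change in bond order at the transition state, and O9-C8 stands at 58% of its change in bond order. In the calculation the two forming and breaking bonds have made 43% of their change in bond order on average. As for the place of the saddle point on the path, the blind forecast that the transition state would be central holds: the saddle point is central.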